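`CC(C)[S@:9]([S:4][CH3:2])=[O:3]`

Step notes, straight from the drawing. An isopropyl group sits on S9, the sulfur that also bears the oxygen O3, and a methyl group sits on S4, its carbon C2 holding H2 among its hydrogens. The reaction as drawn: `CC(C)[S@:9]([S:4][CH3:2])=[O:3]>>[CH2:2]=[S:4].CC(C)[S:9][OH:3]`. The step drawn here, read from left to right, is a syn elimination of a thiosulfinate over five centres, giving a thiocarbonyl compound and a sulfenic acid.

The left side is one molecule, `[CH3:2][S:4][S@:9](=[O:3])C(C)C`, with C2, S4, S9 and O3 in an unbranched run of atoms. The right side is two molecules. `[CH2:2]=[S:4]` is the thiocarbonyl compound, built from C2 and S4. `CC(C)[S:9][OH:3]` is the sulfenic acid, built from S9 and O3, with H2 on the oxygen. New on the product side is H2-O3, the one bond that forms. H2-C2 breaks, and S4-S9 breaks. C2-S4 rises to a double bond, and S9-O3 drops to a single bond. S9 is a stereocentre in the reactant, marked in the drawing; the sulfenic acid has no such mark at S9.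

Energies, geometries and harmonic frequencies alike come from B3LYP-D3(BJ)/def2-SVP, gas phase; each reaction energy is the difference between the separate, relaxed molecules of the two sides: what the product side has, less what the reactant side has; the class is one in which one molecule becomes two; free energies are for ideal gases at 298.15 K, each species at 1 atm. The correction of this step is -14.0 kcal/mol: its reaction energy is 23.3 kcal/mol in electronic energy and 9.3 kcal/mol in free energy. The entropy term alone comes to -11.9 kcal/mol: two molecules move and turn freely where one did, and what was vibration is now free motion; the remaining -2.1 kcal/mol of the correction comes from zero-point energy and thermal enthalpy. Whatever the class, over 8,144 computed steps in which one molecule becomes two, the largest with 24 non-hydrogen atoms, around a median of -15.1 kcal/mol, four in five of the corrections lie from -17.1 kcal/mol to -13.3 kcal/mol; for a step whose class is not counted, that gives: electronic reaction energy less 15.1 kcal/mol, margin 2.0 kcal/mol. That margin comes from the steps counted, most of which lose a small molecule, and does not hold for every class: many steps that split a molecule take off about 18 kcal/mol. In this one class 83 steps are counted: median correction -14.2 kcal/mol, four fifths of them between -15.4 kcal/mol and -13.5 kcal/mol; this step lies inside that range. The class's rule gives a further step's reaction energy in free energy as its electronic reaction energy less 14.2 kcal/mol, give or take 1.2 kcal/mol, as far as that range reaches from the median; both margins are on the correction between the two kinds of energy, neither on the level's own error. For this step the coarser estimate is 8.2 kcal/mol, the computed value 9.3 kcal/mol: 1.1 kcal/mol away, inside the coarser rule's margin of 2.0 kcal/mol. By the class's rule the estimate is 23.3 kcal/mol less 14.2 kcal/mol, or 9.1 kcal/mol: a gap of 0.2 kcal/mol to the computed 9.3 kcal/mol, inside that rule's margin of 1.2 kcal/mol; of the two the class's rule lands nearer.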